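Here is your step for today: `C1CCC(/[CH:7]=[CH:6]/[O:3][CH2:1][C:4]#[CH:5])C1>>C1CCC([C@H:7]([CH:5]=[C:4]=[CH2:1])[CH:6]=[O:3])C1`. Which bonds have to be made and broken? C7-C5 has to form, and O3-C1 has to break. The step drawn here, read from left to right, is a propargyl Claisen-type [3,3]-sigmatropic rearrangement to an allene. What are you looking at on the left? It is an ether, and O3 is its oxygen, with C6 on one side and the methylene carbon C1 on the other. Read along the molecule and you meet an open chain of six atoms: C7, C6, O3, C1, C4, C5. C7-C6 is a double bond, drawn E, and C4-C5 is a triple bond. C7 carries the cyclopentyl group, and C5, the alkyne end, carries one hydrogen. Where do the two changing bonds lie? The new bond joins the two ends of that chain, and the broken one is its central bond. And on the right? The product is an aldehyde that also holds an allene. C6-O3 rises to a double bond, and C6 is the aldehyde carbon. C7-C6 drops to a single bond. C1-C4 rises to a double bond, and C4-C5 goes from triple to double. C5, C4 and C1 are the allene, with C1 as its methylene end. What becomes of C7? Through C7-C5 it bears the allene, and it is drawn as a stereocentre with one defined configuration. A single level serves throughout, B3LYP-D3(BJ)/def2-SVP in the gas phase, for geometries and harmonic frequencies too; throughout this class one molecule becomes another; for both reaction energies the reactant side's energy is taken off the product side's: a difference between the reactant and the product, each at its lowest located minimum. A correction of -0.9 kcal/mol leads from this step's reaction energy of -25.6 kcal/mol in electronic energy to -26.5 kcal/mol with zero-point energy. Zero-point energy is what vibrations hold even at absolute zero; as many molecules leave as entered, and what changes is how stiff the vibrations are. For the 14,077 computed steps of whatever class in which one molecule becomes another, the largest with 26 non-hydrogen atoms, the middle one of the corrections is 0.0 kcal/mol; four in five stay between -0.9 kcal/mol and +1.8 kcal/mol; a step of an unknown class can go by its electronic reaction energy alone, give or take 1.8 kcal/mol. -0.9 kcal/mol is the median correction of 197 counted steps of this one class; four in five of them lie from -1.2 kcal/mol to -0.3 kcal/mol; the step told here stands inside that range. The finer rule puts the reaction energy with zero-point energy of a further step of the class at its electronic reaction energy less 0.9 kcal/mol, margin 0.6 kcal/mol, as far as that range reaches from the median; what the margin covers is the correction's spread, not the error of a reaction energy. Worked on this step, the rule by the count of molecules keeps -25.6 kcal/mol; computed: -26.5 kcal/mol; 0.9 kcal/mol apart, inside the count's margin of 1.8 kcal/mol. With the class's median, -25.6 kcal/mol less 0.9 kcal/mol, the estimate for this step, -26.5 kcal/mol, meets the computed value to the tenth; of the two the class's rule lands nearer.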